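`[H]/N=[C:8](C)\[C:6](C)=[C:7](\O)[O:9]C`

Which of the bonds C8-O9, C6-C8 and C7-O9 have to be made and which broken in `[H]/N=[C:8](C)\[C:6](C)=[C:7](\O)[O:9]C>>[H]/N=[C:8](/C)[O:9]C.C[C:6]#[C:7]O`? This step is classed by the bonds that change in it: a carbon-oxygen bond forms, a carbon-carbon bond breaks, a carbon-oxygen bond breaks and a carbon-carbon double bond becomes a triple bond; the other members are steps that start from one molecule, taken from a public data set and computed anew, that share this pattern. The sorting looks at the changing bonds and at which of them share an atom, at nothing beyond in the molecule; the members hold up to 10 non-hydrogen atoms.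

What does the starting molecule carry at these atoms? `[H]/N=[C:8](C)\[C:6](C)=[C:7](\O)[O:9]C` is one open chain. C8 bears a methyl group and a double bond to a nitrogen that carries one hydrogen, and a single bond joins it to C6. C6 bears a second methyl group and a double bond to C7. C7 carries a hydroxyl group and O9, and O9 carries a methyl group.

What happens to the bonds between these atoms? O9 changes its carbon partner: C7-O9 breaks and C8-O9 forms. C6-C8 breaks, which cuts the carbon chain in two, and C7-C6 rises to a triple bond. At the saddle point the reacting atoms form a ring of four atoms.

What comes out? Two molecules do. In `[H]/N=[C:8](/C)[O:9]C`, C8 bears O9 in place of C6, beside its methyl group and its nitrogen. In `C[C:6]#[C:7]O`, C6 and C7 share the new triple bond, with the methyl group on C6 and the hydroxyl group on C7.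

Counted from the minimum at the reactant end of the path: electronic energies, gas phase, geometries from B3LYP-D3(BJ)/def2-SVP throughout. This step's barrier is 91.8 kcal/mol at B3LYP/def2-SVP and 92.2 kcal/mol at B3LYP-D3(BJ)/def2-SVP: it moves by +0.4 kcal/mol. For that change the class's median is +0.1 kcal/mol over 87 steps computed alike; eight of ten lie between -0.6 kcal/mol and +0.7 kcal/mol; this step lies inside that span. A small median move, +0.1 kcal/mol: the allowance is what to mind; take the barrier at B3LYP/def2-SVP of a next step computed alike and add the median of its class; the barrier at B3LYP-D3(BJ)/def2-SVP should lie within 0.7 kcal/mol of that: it held in eight of ten or more of these steps. If nothing is added, this step's barrier at B3LYP/def2-SVP is 0.4 kcal/mol off the one at B3LYP-D3(BJ)/def2-SVP; once the median is added the distance is 0.3 kcal/mol (the sum: 91.9 kcal/mol): within the allowance. This step is itself among the 87 steps counted.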